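Which bonds have to change in this step, `C[C:2]#[N+:3][CH-:8]/[C:1](C)=[N:9]/C1CCCC1>>C[c:2]1[n:3][cH:8][c:1](C)[n:9]1C1CCCC1`, and what barrier belongs to it?

As drawn, from left to right, this step is a ring closure of a C-imidoyl nitrile ylide to an imidazole.

One bond has to be made, C2-N9, and none has to be broken outright; three further bonds change their order, and those are C8-C1, C2-N3 and C1-N9. To see where they lie, read along the open chain of the reactant. C2 carries a methyl group and is joined by a triple bond to N3, which bears the formal positive charge. N3 is bonded to C8, which has one hydrogen and bears the formal negative charge. A single bond joins C8 to C1. C1 carries a methyl group of its own and is joined by a double bond to N9, and N9 carries the cyclopentyl group. The five atoms C2, N3, C8, C1 and N9 make one unbroken chain, so joining its two ends closes a ring. The reactant has one ring as drawn, the cyclopentyl group, and the product has two.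

The new bond C2-N9 closes the five-membered ring of the imidazole. Written with one fixed set of alternating bonds, C8-C1 rises to a double bond, C1-N9 drops to a single bond and C2-N3 drops to a double bond. The product is neutral, with the formal charges on N3 and C8 gone, and N9 is now bonded to both C1 and C2. No hydrogen changes its place, and both methyl groups and the cyclopentyl group stay on the atoms that bear them in the reactant.

Both barriers are electronic energies in the gas phase, counted from the reactant at its lowest located minimum, on geometries from B3LYP-D3(BJ)/def2-SVP.

Between B3LYP-D3(BJ)/def2-SVP and B3LYP-D3(BJ)/def2-TZVP this step's barrier moves by +0.7 kcal/mol: from 1.3 kcal/mol to 2.0 kcal/mol.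

The 40 steps of its class computed alike show +0.4 kcal/mol in the median for that change, eight of ten between -0.1 kcal/mol and +0.7 kcal/mol: this step lies at the upper edge of that span.

A small median move, +0.4 kcal/mol: what counts on a next step of this class computed alike is the allowance, 0.5 kcal/mol around the barrier at B3LYP-D3(BJ)/def2-SVP with the median added: it held in eight of ten or more of these steps.

For this step the sum is 1.7 kcal/mol and the barrier at B3LYP-D3(BJ)/def2-TZVP 2.0 kcal/mol: 0.3 kcal/mol apart, within the allowance; with nothing added the two barriers lie 0.7 kcal/mol apart; this step is one of the 40 steps counted.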